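`CC[N-:3]/[N+:8](C)=[N:1]/C.FC(F)(F)[C:5]#[CH:7]>>CC[N:3]1[N:8](C)[N:1](C)[C:5](C(F)(F)F)=[CH:7]1`

`CC[N-:3]/[N+:8](C)=[N:1]/C.FC(F)[C:5]#[CH:7]>>CC[N:3]1[N:8](C)[N:1](C)[C:5](C(F)F)=[CH:7]1`

The pair shown is made of two reactions of a single class: from left to right as drawn, a 1,3-dipolar cycloaddition of an azimine to an alkyne each time.

One group is changed between the two reactions: the trifluoromethyl member has a trifluoromethyl group on C5, and the difluoromethyl member has a difluoromethyl group there, with a hydrogen in place of one fluorine. The left-hand side of each reaction holds two separate molecules. One is the azimine common to both members, a chain of three nitrogens running N3, N8, N1. N3 carries an ethyl group and a negative charge, N8 carries a methyl group and a positive charge, and N1 carries a methyl group and is drawn double to N8. The other molecule is a terminal alkyne, with C5 and C7 joined by a triple bond and a hydrogen on C7. The right-hand side of each reaction holds one molecule, a five-membered ring of N3, N8, N1, C5 and C7, with no formal charges. Two new bonds are present there: N1-C5 and N3-C7. No bond is gone outright, but C5-C7 drops to a double bond and N1-N8 drops to a single bond. The changed group sits on C5 on both sides: at one end of the triple bond on the left-hand side, and on the ring atom that holds the new N1-C5 bond on the right-hand side.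

The structures of reactants and products were optimised once, in the gas phase, and both media use them; for both members the reaction energy is taken between the separate, relaxed molecules of the two sides, right-hand side less left-hand side; only the medium changes; the reaction energies stay electronic and at B3LYP-D3(BJ)/def2-SVP; two reaction energies within 1.0 kcal/mol of each other are too close to call; otherwise the more negative one is named as the lower.

In the gas phase, -62.0 kcal/mol is computed as the reaction energy of the trifluoromethyl member, -60.5 kcal/mol as that of the difluoromethyl member, so that the trifluoromethyl member lies 1.5 kcal/mol lower.

Taken in a conductor-like polarizable continuum model of acetonitrile, the reaction energy is -57.4 kcal/mol in the trifluoromethyl member's case and -54.8 kcal/mol in the difluoromethyl member's; the two differ by 2.6 kcal/mol, with the trifluoromethyl member the lower.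

Run the difluoromethyl member's reaction forwards and the trifluoromethyl member's backwards, on paper: the energy of that exchange is the difluoromethyl member's reaction energy less the trifluoromethyl member's.

The step from the gas phase to the conductor-like model of acetonitrile changes the reaction energy of the trifluoromethyl member by +4.6 kcal/mol and that of the difluoromethyl member by +5.7 kcal/mol; that takes the difference from +1.5 kcal/mol to +2.6 kcal/mol: a change of 1.1 kcal/mol.

From 377 reactions of this class 570 pairs were formed and counted: this change of medium shifts a reaction energy by 6.7 kcal/mol and the difference within a pair by 1.4 kcal/mol, median sizes; in eight pairs out of ten the difference changes by at most 3.1 kcal/mol; a lower member can be named in the gas phase in 447 pairs: in the conductor-like model of acetonitrile the same member is lower in 399, the other in 4, and the call is too close in 44; this pair is part of that count.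

On a further pair from this class, no correction is applied: the difference in the gas phase is taken over in the conductor-like model of acetonitrile, and eight times out of ten that misses by 3.1 kcal/mol or less; in 399 of the 447 ranked pairs the lower member stays the same; one reaction energy alone shifts by 6.7 kcal/mol in the median, at least double the 1.4 kcal/mol of a difference; what is measured is the change of medium, not the error of the continuum model.

Carried over unchanged, this pair's difference would be off by 1.1 kcal/mol, within the 3.1 kcal/mol allowed; in the gas phase as in the conductor-like model of acetonitrile, the lower reaction energy belongs to the trifluoromethyl member.

How often such an estimate holds was counted on some computed cases of the class; for further cases it may hold less often.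

On the same geometries the more reliable ωB97M-V/def2-TZVP gives gas-phase reaction energies of -60.3 kcal/mol for the trifluoromethyl member and -58.4 kcal/mol for the difluoromethyl member.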